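How high is the barrier for the step `CC[C:3](=O)[O:7]/[CH:1]=[CH:2]\[C:9](C)=[O:4]>>CC[C:3](=O)[O:4]/[C:9](C)=[CH:2]\[CH:1]=[O:7]`, and how near did a blind forecast come to it?

Start with what the forecaster could see, and what it could not. It saw the two structures, the bonds that change, the level and the medium. It saw no number from the calculation. You can read the same things off the drawing. On the left, the propanoyl carbon C3 is bonded to O7, O7 is bonded to C1, C1 is double-bonded to C2, and C2 is bonded to C9, which bears a methyl group and the ketone oxygen O4. On the right, C3 is bonded to O4, C9 keeps its methyl group, and C1 is an aldehyde carbon bearing O7. So O4-C3 forms and O7-C3 breaks. Along the chain, C1-O7 rises to a double bond, O4-C9 drops to a single bond, C9-C2 rises to a double bond and C2-C1 drops to a single bond.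

The step drawn here, read from left to right, is a 1,5-shift of an acyl group between the two oxygens of an enol ester of a 1,3-dicarbonyl compound.

From these structures the forecaster reasoned toward three things: the lengths, the look of the transition state and the barrier. The forecaster pictured C3 sitting briefly between the two oxygens in a cyclic transition state. The forecaster argued that a highly polarized cyclic array should keep both partial carbon-oxygen bonds long. It expected O4-C3 to come out slightly shorter than O7-C3. The product should gain a more substituted alkene, but an aldehyde should be a poorer carbonyl than a methyl ketone. The forecaster concluded that the step should be close to thermoneutral or mildly uphill, and that the transition state should be roughly symmetric and central. The forecaster judged that an uncatalysed acyl transfer through a cyclic array should need a barrier within thermal reach.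

Now let us go to the calculation, beginning with the two bonds on C3.

The product end of the path carries an O4-C3 distance of 1.39 Å at the product end of the path, and the optimised transition state has an O4-C3 distance of 1.79 Å at the transition state. The forecast of 1.97 Å for O4-C3 came out 0.18 Å too long. On the departing side, the path opens with an O7-C3 distance of 1.40 Å at the reactant end of the path and reaches an O7-C3 distance of 1.76 Å at the transition state. The forecast of 2.03 Å for O7-C3 came out 0.27 Å too long. Put the two distances side by side. O4-C3 at the transition state, 1.79 Å, and O7-C3, 1.76 Å, are about the same.

Next, look at the electrons. Bond orders are Wiberg bond orders in the IAO basis and charges are IAO charges, at B3LYP-D3(BJ)/def2-SVP. The calculation places -0.32 e on O7 at the reactant end of the path and -0.38 e on O7 at the transition state. At the other oxygen it places -0.43 e on O4 at the reactant end of the path and -0.40 e on O4 at the transition state. The acyl carbon carries 0.54 e on C3 at the reactant end of the path and 0.54 e on C3 at the transition state.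

How far have the bonds come at the saddle point? The two bonds on C3 show a bond order of 0.44 for O4-C3 and a bond order of 0.46 for O7-C3. The carbon-carbon bonds of the chain show a bond order of 1.32 for C9-C2 and a bond order of 1.40 for C2-C1, and its two carbon-oxygen bonds show a bond order of 1.43 for C1-O7 and a bond order of 1.43 for O4-C9. O4-C3 has covered 45% of the way to its product bond order, and O7-C3 has covered 53% of the way to its product bond order. On average the two forming and breaking bonds stand at 49% of their change in bond order, and the structure has a synchronicity of 0.92 at the transition state. The blind forecast that the transition state would be central holds: this is a central transition state.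

That leaves the height of the climb you asked about. As for the energies, unless something else is named, an energy here is a free energy (harmonic, 1 M) at M06-2X/def2-TZVP on geometries from B3LYP-D3(BJ)/def2-SVP in the gas phase, and a barrier is counted from the reactant at its lowest located minimum. Let us start with two checks on the medium. Going from the gas phase to a conductor-like polarizable continuum model of acetonitrile at B3LYP-D3(BJ)/def2-SVP, in electronic energy, raises the barrier, counted from the reactant at its lowest located minimum, by 1.4 kcal/mol. For comparison, going from the gas phase to the SMD (solvation model based on density) continuum model of toluene at B3LYP-D3(BJ)/def2-SVP, in electronic energy, moves the barrier, counted from the reactant at its lowest located minimum, by 0.4 kcal/mol, which counts as about the same. Now for the barrier itself. In the calculation, with the saddle point and the minima on both sides kept as optimised at B3LYP-D3(BJ)/def2-SVP, the barrier in free energy (harmonic, 1 M) above the reactant at its lowest located minimum in the gas phase comes to 16.0 kcal/mol at B3LYP-D3(BJ)/def2-SVP, 17.3 kcal/mol at PBE0-D3(BJ)/def2-TZVP, 19.1 kcal/mol at ωB97X-D/def2-SVP, 20.0 kcal/mol at ωB97X-D/def2-TZVP and 21.0 kcal/mol at M06-2X/def2-TZVP. The blind forecast of 30.0 kcal/mol for the barrier in free energy (harmonic, 1 M) above the reactant at its lowest located minimum at M06-2X/def2-TZVP//B3LYP-D3(BJ)/def2-SVP in the gas phase came out 9.0 kcal/mol too high.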